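`C[C:1]1(C)[O:7][CH:5]=[C:2]1c1ccc(C(F)(F)F)cc1`

Two methyl groups sit on C1, and a phenyl ring with a trifluoromethyl group at its para position sits on C2, in the step as drawn: `C[C:1]1(C)[O:7][CH:5]=[C:2]1c1ccc(C(F)(F)F)cc1>>C[C:1](C)=[C:2](c1ccc(C(F)(F)F)cc1)[CH:5]=[O:7]`. As drawn, from left to right, this step is a four-electron ring opening of a 2H-oxete.

The reactant, `C[C:1]1(C)[O:7][CH:5]=[C:2]1c1ccc(C(F)(F)F)cc1`, is built around a four-membered ring made of C1, O7, C5 and C2. C1 is the ring's saturated carbon, holding the two methyl groups and bonded to O7 and C2. O7 is an enol ether oxygen, joined to C1 on one side and to C5 on the other. C5 carries a single hydrogen and is the alkene carbon next to oxygen; its partner in the double bond is C2, which holds the aryl ring. The product, `CC(C)=C(C=O)c1ccc(C(F)(F)F)cc1`, is an open-chain unsaturated aldehyde, and the aryl ring is the only ring in it.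

O7-C1 breaks. No pair of atoms that is unbonded in the reactant is bonded in the product. O7-C5 rises to a double bond, and C5 becomes the aldehyde carbon with O7 as its carbonyl oxygen. C2-C1 rises to a double bond. C5-C2 drops to a single bond. The alkene between C1 and C2 is tetrasubstituted, and the aldehyde group and the aryl ring share C2 at one end of it.

Reaction energies are differences between the reactant and the product, each at its lowest located minimum; the energies are electronic, in the gas phase; the geometries come from B3LYP-D3(BJ)/def2-SVP and stay the same at both levels. This step's reaction energy is -18.4 kcal/mol at B3LYP-D3(BJ)/def2-SVP and -19.4 kcal/mol at B3LYP-D3(BJ)/def2-TZVP: a shift of -1.0 kcal/mol. For this class (319 counted steps), the shift has its median at -0.9 kcal/mol; -1.8 kcal/mol to -0.1 kcal/mol holds eight of ten; this step is among those counted and lies inside that span. On a further step of the class, take 0.9 kcal/mol off the value at B3LYP-D3(BJ)/def2-SVP, and the result estimates its reaction energy at B3LYP-D3(BJ)/def2-TZVP, with a margin of 0.9 kcal/mol, as far as that span reaches from the median; the margin tells how well the one level can stand in for the other in this class, not how accurate either is. Applied to this step, the rule turns -18.4 kcal/mol into -19.3 kcal/mol (less 0.9 kcal/mol), where B3LYP-D3(BJ)/def2-TZVP gives -19.4 kcal/mol, 0.1 kcal/mol away, inside the margin.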